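Two bonds have to be made in `N#C[C:9]1=[CH:4]CC[CH:6]=[CH:5]1.[CH2:1]=[O:2]>>N#C[C:9]1=[CH:5][C@@H:6]2CC[C@H:4]1[O:2][CH2:1]2`: C6-C1 and C4-O2. No bond has to be broken outright, and four others change their order. As drawn, from left to right, this step is a hetero-Diels-Alder reaction of a diene with a heterodienophile. The diene is `N#C[C:9]1=[CH:4]CC[CH:6]=[CH:5]1`, a six-membered carbon ring whose two double bonds, C9-C4 and C6-C5, are joined through the single bond C5-C9. Its two ends are C4 and C6, each of which carries one hydrogen, and two ring methylene groups link these same atoms on the other side of the ring. The cyano group stands on the inner diene carbon C9, which is bonded to C4, while the other inner carbon, C5, carries one hydrogen. The heterodienophile is `[CH2:1]=[O:2]`, formaldehyde, whose one multiple bond is C1-O2. C1 bears two hydrogens, and O2 bears no further group. The pairing as drawn joins the carbon end C1 to C6 and the oxygen end O2 to C4, the diene end bonded to the cyano-bearing carbon. Within the diene, C5-C9 rises to a double bond, while C6-C5 and C9-C4 each drop to a single bond. C1-O2 also drops to a single bond. The product `N#C[C:9]1=[CH:5][C@@H:6]2CC[C@H:4]1[O:2][CH2:1]2` is bicyclic, with a new six-membered ring through C4, O2, C1, C6, C5 and C9. C4 and C6 are now bridgeheads that each keep one hydrogen, C1 is a methylene group between O2 and C6, and C9 keeps the cyano group. Both barriers are electronic energies in the gas phase, counted from the separated molecules, on geometries from B3LYP-D3(BJ)/def2-SVP. At B3LYP/def2-SVP this step's barrier is 21.4 kcal/mol, at B3LYP-D3(BJ)/def2-SVP 15.0 kcal/mol: a move by -6.4 kcal/mol. Eight of ten of the 638 steps of its class computed alike show a move between -8.9 kcal/mol and -6.0 kcal/mol, with a median of -7.2 kcal/mol: this step lies inside that span. In eight of ten or more of these steps the class's median, added to the barrier at B3LYP/def2-SVP, gave the barrier at B3LYP-D3(BJ)/def2-SVP to within 1.7 kcal/mol: on a next step of the class computed alike allow for that much. This step's own sum, 14.2 kcal/mol, misses its barrier at B3LYP-D3(BJ)/def2-SVP by 0.8 kcal/mol: within the allowance.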